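Let us put the step on the board: `Fc1cccc(N2[CH2:4][CH:8]=[CH:5][CH2:9]2)c1>>Fc1cccc(-n2[cH:4][cH:8][cH:5][cH:9]2)c1.[H][H]`. One new bond forms, H4-H9, and two break, H4-C4 and C9-H9. Both carbons that give up a hydrogen, C4 and C9, are joined to the ring nitrogen. In the ring, C4-C8 and C5-C9 gain double-bond character, and C8-C5 drops to a single bond. The fluorinated benzene ring stands on that nitrogen on both sides of the arrow.

As drawn, from left to right, this step is a loss of dihydrogen from a five-membered ring (a 1,4-elimination across the ring).

So what do we want to know? How high is the saddle point on the way to these products? And when one of us says "the barrier", which number is meant: which kind of energy, which level of theory, which medium? Where does the step end, measured from its start?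

We start by agreeing on terms: what follows is electronic energy at ωB97M-V/def2-TZVP on geometries from B3LYP-D3(BJ)/def2-SVP in the gas phase, with each barrier counted from the reactant at its lowest located minimum, wherever nothing else is named. For this saddle point the calculation finds a barrier of 56.1 kcal/mol in electronic energy above the reactant at its lowest located minimum at ωB97M-V/def2-TZVP//B3LYP-D3(BJ)/def2-SVP in the gas phase.

Now we walk along the kinds of energy, one rung at a time. The opening rung carries a barrier of 51.2 kcal/mol in electronic energy with zero-point energy above the reactant at its lowest located minimum at ωB97M-V/def2-TZVP//B3LYP-D3(BJ)/def2-SVP in the gas phase. The next rung carries a barrier of 50.8 kcal/mol in enthalpy above the reactant at its lowest located minimum at ωB97M-V/def2-TZVP//B3LYP-D3(BJ)/def2-SVP in the gas phase. Then we reach a barrier of 51.6 kcal/mol in free energy (harmonic, 1 atm) above the reactant at its lowest located minimum at ωB97M-V/def2-TZVP//B3LYP-D3(BJ)/def2-SVP in the gas phase.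

The treatment of low modes after Grimme gives each vibration an entropy between that of a harmonic oscillator and that of a free rotor, nearer the rotor the softer the vibration, while zero-point energy and enthalpy stay harmonic. With that treatment we write down a barrier of 51.6 kcal/mol in free energy (low modes after Grimme, 1 atm) above the reactant at its lowest located minimum at ωB97M-V/def2-TZVP//B3LYP-D3(BJ)/def2-SVP in the gas phase.

The standard state is the remaining choice. Here we note a barrier of 51.6 kcal/mol in free energy (harmonic, 1 M) above the reactant at its lowest located minimum at ωB97M-V/def2-TZVP//B3LYP-D3(BJ)/def2-SVP in the gas phase. Beside it goes a barrier of 51.6 kcal/mol in free energy (low modes after Grimme, 1 M) above the reactant at its lowest located minimum at ωB97M-V/def2-TZVP//B3LYP-D3(BJ)/def2-SVP in the gas phase.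

A second ladder stands on the method of the geometries, and there going from electronic energy to electronic energy with zero-point energy at B3LYP-D3(BJ)/def2-SVP in the gas phase lowers the barrier, counted from the reactant at its lowest located minimum, by 4.9 kcal/mol. On that ladder, going from electronic energy to enthalpy at B3LYP-D3(BJ)/def2-SVP in the gas phase lowers the barrier, counted from the reactant at its lowest located minimum, by 5.3 kcal/mol. Its free-energy rung completes it: going from electronic energy to free energy (harmonic, 1 M) at B3LYP-D3(BJ)/def2-SVP in the gas phase lowers the barrier, counted from the reactant at its lowest located minimum, by 4.5 kcal/mol.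

Next we keep the geometries and change the method. On the geometries optimised at B3LYP-D3(BJ)/def2-SVP, the saddle point's and those of the minima on both sides, the barrier in electronic energy above the reactant at its lowest located minimum in the gas phase comes to 55.0 kcal/mol at B3LYP-D3(BJ)/def2-SVP, 56.8 kcal/mol at B3LYP-D3(BJ)/6-31G(d), 58.6 kcal/mol at M06-2X/6-31G(d), 57.6 kcal/mol at M06-2X/def2-TZVP and 56.1 kcal/mol at ωB97M-V/def2-TZVP. Measured against the method of the geometries, going from B3LYP-D3(BJ)/def2-SVP to B3LYP-D3(BJ)/6-31G(d)//B3LYP-D3(BJ)/def2-SVP, in electronic energy in the gas phase, raises the barrier, counted from the reactant at its lowest located minimum, by 1.8 kcal/mol. Changing the functional as well, going from B3LYP-D3(BJ)/def2-SVP to M06-2X/6-31G(d)//B3LYP-D3(BJ)/def2-SVP, in electronic energy in the gas phase, raises the barrier, counted from the reactant at its lowest located minimum, by 3.6 kcal/mol. With the triple-zeta basis, going from B3LYP-D3(BJ)/def2-SVP to M06-2X/def2-TZVP//B3LYP-D3(BJ)/def2-SVP, in electronic energy in the gas phase, raises the barrier, counted from the reactant at its lowest located minimum, by 2.6 kcal/mol.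

Four further comparisons remain, and we take them in turn. For the opening one, at B3LYP-D3(BJ)/def2-SVP, in electronic energy, a conductor-like polarizable continuum model of acetonitrile in place of the gas phase moves the barrier, counted from the reactant at its lowest located minimum, by 0.3 kcal/mol: the two values count as about the same. For the second, at B3LYP-D3(BJ)/def2-SVP, in electronic energy, the SMD (solvation model based on density) continuum model of acetonitrile in place of the gas phase moves the barrier, counted from the reactant at its lowest located minimum, by 0.0 kcal/mol: the two values count as about the same. For the third, at B3LYP-D3(BJ)/def2-SVP, in electronic energy, a conductor-like polarizable continuum model of toluene in place of the gas phase moves the barrier, counted from the reactant at its lowest located minimum, by 0.2 kcal/mol: the two values count as about the same. For the fourth, at B3LYP-D3(BJ)/def2-SVP, in electronic energy, the SMD (solvation model based on density) continuum model of toluene in place of the gas phase moves the barrier, counted from the reactant at its lowest located minimum, by 0.3 kcal/mol: the two values count as about the same.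

That leaves the question of where the step leads. The path shows a reaction energy of 10.3 kcal/mol in electronic energy between the minima at the two ends of the path at B3LYP-D3(BJ)/def2-SVP in the gas phase. The step shows a reaction energy of 10.6 kcal/mol in electronic energy between the minima at the two ends of the path at ωB97M-V/def2-TZVP//B3LYP-D3(BJ)/def2-SVP in the gas phase.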